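`[CH2:2]=[N+:1]=[N-:5].CN(C)C(=O)C[C:4]#[CH:9]>>CN(C)C(=O)C[C:4]1=[CH:9][CH2:2][N:1]=[N:5]1`

`CC[CH:2]=[N+:1]=[N-:5].CN(C)C(=O)C[C:4]#[CH:9]>>CC[C@H:2]1[N:1]=[N:5][C:4](CC(=O)N(C)C)=[CH:9]1`

As drawn, from left to right, either reaction is a 1,3-dipolar cycloaddition of a diazo compound to an alkyne.

Both reactions use the same alkyne, and in both the same atoms react. That alkyne is a terminal one: C9 carries a hydrogen, and C4 carries a methylene that leads on to a dimethylamide group. The other partner is a diazo compound, a chain of three atoms, C2, N1 and N5, with a formal plus on N1 and a formal minus on N5. Two bonds form: C2-C9 and N5-C4. They tie the two ends of the diazo chain to the two alkyne carbons, so a ring of five atoms closes, running C2, N1, N5, C4, C9. No bond breaks outright. C2-N1 drops to a single bond, and C9-C4 drops from a triple to a double bond. The one change between the reactions is on C2, itself an atom that gains a bond. In the hydrogen member C2 carries two hydrogens; in the ethyl member an ethyl group takes the place of one of them. Each product is a neutral ring with a nitrogen-nitrogen double bond and a carbon-carbon double bond, with the amide chain on C4 and C2 as the one ring carbon with four single bonds. In the ethyl member that C2 is a stereocentre, drawn as one hand.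

A gap is called only where it is larger than 1.0 kcal/mol; the geometries come from B3LYP-D3(BJ)/def2-SVP for both levels; the numbers compared are electronic energies in the gas phase; for either member a barrier is the height above the separated molecules.

The hydrogen member comes to a barrier of 13.0 kcal/mol at B3LYP-D3(BJ)/def2-SVP, the ethyl member to one of 10.3 kcal/mol: the ethyl member has the lower one, by 2.7 kcal/mol.

For the hydrogen member the barrier at B3LYP-D3(BJ)/def2-TZVP is 14.9 kcal/mol, for the ethyl member it is 12.9 kcal/mol; between the two lies a gap of 2.0 kcal/mol, the ethyl member being the lower.

Going from B3LYP-D3(BJ)/def2-SVP to B3LYP-D3(BJ)/def2-TZVP, the barrier of the hydrogen member moves by +1.9 kcal/mol, that of the ethyl member by +2.6 kcal/mol; the gap between the two, counted as the ethyl member's barrier less the hydrogen member's, changes from -2.7 kcal/mol to -2.0 kcal/mol, by 0.7 kcal/mol.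

For the 327 pairs counted in this class, which 313 reactions make up, the same change of level moves a barrier by 2.4 kcal/mol in the median and a pair's gap by 0.4 kcal/mol, sizes without sign; eight of ten gaps move by 1.0 kcal/mol or less; the order that is called at B3LYP-D3(BJ)/def2-SVP, in 226 pairs, stands at B3LYP-D3(BJ)/def2-TZVP in 201, is turned round in 1 and is too close to call in 24; the count holds this pair too.

For a further pair of this class, the gap at B3LYP-D3(BJ)/def2-SVP stands for the gap at B3LYP-D3(BJ)/def2-TZVP, give or take 1.0 kcal/mol in eight cases of ten; against a gap's 0.4 kcal/mol, a barrier's own median move is 2.4 kcal/mol: twice as much or more; the 1.0 kcal/mol comes from the spread of the gaps' moves and holds nothing of the error of either level.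

For this pair the gap's move is 0.7 kcal/mol: within the 1.0 kcal/mol of eight in ten; the ethyl member has the lower barrier at B3LYP-D3(BJ)/def2-SVP and at B3LYP-D3(BJ)/def2-TZVP alike: the order holds.

How often such an estimate holds was counted on some computed cases of the class; for further cases it may hold less often.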